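Which groups sit on the reacting atoms of `CCc1cccc([C:8]#[N+:9][S-:4])c1.CO[CH:5]=[CH2:1]>>CCc1cccc([C:8]2=[N:9][S:4][CH2:1][C@@H:5]2OC)c1`? C8 carries a benzene ring with an ethyl group meta to it. C5 carries a methoxy group and one hydrogen. C1 is a methylene end with two hydrogens.

The step drawn here, read from left to right, is a 1,3-dipolar cycloaddition of a nitrile sulfide to an alkene.

What is each molecule? On the left stands `CCc1cccc([C:8]#[N+:9][S-:4])c1`, in which the chain C8, N9, S4 runs out from the benzene ring. C8-N9 is drawn as a triple bond, N9 has a formal positive charge, and S4 has a formal negative charge and no neighbour besides N9. Its partner `[CH2:1]=[CH:5]OC` is methyl vinyl ether, with C5-C1 drawn as a double bond. On the right stands one molecule, `CCc1cccc([C:8]2=[N:9][S:4][CH2:1][C@@H:5]2OC)c1`, with a five-membered ring and no formal charges. In that ring, N9 lies between C8 and S4, and C1 lies between S4 and C5.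

Which bonds are new on the product side? Two bonds form between the partners. C8-C5 joins the carbon with the benzene ring to the carbon with the methoxy group. S4-C1 joins the sulfur to the methylene end.

Which bonds are gone? No pair of bonded atoms comes apart. C5-C1 drops to a single bond, and C8-N9 is drawn as a double bond in the ring.

What is new at C5? It is a stereocentre, drawn with one defined configuration, and its four neighbours are C8, C1, the methoxy oxygen and hydrogen.

Electronic energies in the gas phase are used throughout; each reaction energy is taken between the separate, relaxed molecules of the two sides; the two levels differ in how the energy is computed, not in the structures: the geometries are those of B3LYP-D3(BJ)/def2-SVP. This step's reaction energy is -40.8 kcal/mol at M06-2X/def2-TZVP and -46.9 kcal/mol at ωB97M-V/def2-TZVP: a shift of -6.1 kcal/mol. For this class (792 counted steps), shifts run from -6.6 kcal/mol to -5.3 kcal/mol in eight cases of ten, with a median of -6.0 kcal/mol; among those counted, this step lies inside that span. With a further step of this class in hand, take 6.0 kcal/mol off its reaction energy at M06-2X/def2-TZVP to estimate the one at ωB97M-V/def2-TZVP, with a margin of 0.7 kcal/mol (how far that span reaches from its median); such a margin covers the move from one level to the other and says nothing of the error left at the second. On this step: -40.8 kcal/mol less 6.0 kcal/mol gives -46.8 kcal/mol, against -46.9 kcal/mol at ωB97M-V/def2-TZVP, a gap of 0.1 kcal/mol, inside the margin.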